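In `Fc1cccc(C[N+:2]([B-:7](F)(F)[CH2:6][CH:4]=[CH2:3])=[CH2:8])c1>>Fc1cccc(C[N:2]([B:7](F)F)[CH2:8][CH2:3][CH:4]=[CH2:6])c1`, the reactant places two fluorines, the allyl carbon C6 and the nitrogen N2 on the boron B7. N2 bears a positive formal charge and B7 a negative one. Besides B7, N2 carries a benzyl group with a fluorine at the meta position of its benzene ring, and it is joined by a double bond to the methylene carbon C8, which bears two hydrogens and no further substituent. The allyl chain runs from C6, a methylene carbon attached to boron, through C4, which bears one hydrogen, to C3, a methylene end joined to C4 by a double bond. As drawn, from left to right, this step is a transfer of the allyl group from boron to the imine carbon within the adduct of an allylborane with an imine, over a ring of six, giving an aminoborane. The new bond C3-C8 forms between two methylene carbons, and the C6-B7 bond breaks. N2-C8 drops to a single bond. C3-C4 drops to a single bond, and C4-C6 rises to a double bond. New in the product is a homoallyl chain on nitrogen: C8 and C3 are adjacent methylene carbons, and the double bond of the chain ends in C6, now a methylene end. B7 has three neighbours and carries no formal charge, and N2 carries none either. At the saddle point, the reacting atoms N2, B7, C6, C4, C3 and C8 form a ring of six atoms that lie roughly as in the boat form of cyclohexane. Gas phase, electronic energies, barriers from the reactant at its lowest located minimum; the geometries come from B3LYP-D3(BJ)/def2-SVP. This step's barrier reads 16.5 kcal/mol at B3LYP/def2-SVP and 12.0 kcal/mol at B3LYP-D3(BJ)/def2-SVP, a move by -4.5 kcal/mol. Computed alike, 192 steps of its class show a median move of -1.5 kcal/mol; eight of ten moves range from -2.7 kcal/mol to -0.6 kcal/mol: this step lies under the lower end of that span. For a next step computed alike expect the barrier at B3LYP-D3(BJ)/def2-SVP within 1.2 kcal/mol of its barrier at B3LYP/def2-SVP plus the class's median: among the steps counted the allowance covered eight of ten or more. Before anything is added, this step's two barriers stand 4.5 kcal/mol apart; the sum with the median is 15.0 kcal/mol, 3.0 kcal/mol the distance left: outside the allowance. This step is one of the 192 steps counted.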